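I begin with the step as drawn: `[Pd+:2]<-1(<-[P:6](C)(C)CCC[P:5]1(C)C)[CH2:3][CH2:4]c1cc(/C=C2\C(NC(=O)N2)=O)sc1>>[PdH+:2]<-1<-2(<-[CH:4](c3csc(c3)/C=C3/NC(=O)NC3=O)=[CH2:3]2)<-[P:6](C)(CCC[P:5]1(C)C)C`. My walk starts at the far end, at the hydantoin ring with its carbonyl groups. An exocyclic alkene ties that ring to a thiophene ring, and the thiophene carries C4. C4 holds H4 and bonds to C3, and C3 bonds to Pd2. The drawing shows a beta-hydride elimination at cationic palladium. In the drawing Pd2-H4 forms while C4-H4 breaks; C4 joins Pd2 as part of the bound alkene. Behind both geometries and energies stands OrbMol v2 (a neural network potential). What else sits on the metal? In the starting complex Pd2 holds bis(dimethylphosphino)propane. The drawing leaves it out, but at the start H4 and C4 are already held by Pd2, an agostic contact. The system bears one positive charge in all, with no counterion. On Pd2, C3 lies opposite P5 at the start and the former H4 opposite P6 at the end; rearranged forms were left out.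

A forecaster saw the drawing, the type of step and a note on the start, and no number. It reasoned that the start was already a tight agostic cation, with much of the bond reorganisation paid for and only a short hop of H4 from C4 to Pd2 left, which pointed to a small barrier. It judged that the electron-rich phosphorus donors left the metal rich enough to break into the C4-H4 bond. It worried, though, that the product put a hydride opposite a phosphine, two strong donors pushing against each other, and that this sent the hydride-alkene form uphill and lifted the barrier a little. It counted the thienyl group on C4 as a partial offset, since the new C3-C4 alkene was conjugated with the ring and the ring eased the positive charge building at C4 in the saddle. It also weighed that the substituted carbon held the metal less well and that the remote arm acted only electronically. It concluded that the end lay uphill of the start, the barrier only a little above that, and the saddle late, with Pd2-H4 almost formed and C4-H4 largely broken.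

Now the numbers. OrbMol v2 was fitted to ωB97M-V/def2-TZVPD, and a small network taught at that level on like steps corrected the electronic energies. I take the energies first. Gas-phase electronic energy is meant, measured from the first minimum. I read off a saddle point 5.1 kcal/mol above the start. The barrier belongs to one initial conformer. The guess for the barrier, 5.0 kcal/mol, turned out 0.1 kcal/mol too low. The second minimum sits 1.7 kcal/mol above the first. The guess for end minus start, 3.0 kcal/mol, ended up 1.3 kcal/mol too high. The electronic energies contain no zero-point energy, while a hydrogen moves in this step. Hydrogen comes next. C4-H4 is 1.18 Å at the outset and 1.68 Å at the top. On C4-H4 in the transition state the forecaster gave 1.52 Å, which is 0.16 Å too short. Pd2-H4 moves from 1.59 Å at the top to 1.57 Å at the finish. The guess for Pd2-H4 at the saddle, 1.62 Å, was 0.03 Å too long. I turn to the carbons. Pd2-C4 is 2.34 Å at the outset and 2.28 Å at the top. At the outset Pd2-C3 is 2.03 Å, at the top 2.15 Å, at the finish 2.32 Å. At the top C3-C4 comes to 1.41 Å; it is 1.50 Å at the outset and 1.36 Å at the finish. Then I check the phosphorus atoms. Pd2-P6 is 2.24 Å at the outset, 2.32 Å at the top and 2.36 Å at the finish. At the top Pd2-P5 is 2.29 Å; it is 2.35 Å at the outset and 2.24 Å at the finish. At the top the angle P5-Pd2-H4 is 87°, at the finish 72°. Just this one step of the cycle was calculated.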